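The forecaster could see the structures and the bonds that change, and it could see no number of the calculation. The reaction as drawn is `[c:6]1([O-:8])c(cc(Br)cc1OC)/C=N/NC(=O)c1c(c2c(cccc2)s1)Cl.[CH3:9][Cl:4]>>Clc1c2c(sc1C(=O)N/N=C/c1[c:6](c(OC)cc(Br)c1)[O:8][CH3:9])cccc2.[Cl-:4]`. In kind, the step is a displacement of halide from an alkyl halide by an aryloxide. In the reactants the negative charge stands on O8, which is bonded to the ring carbon C6, and C9 is bonded to Cl4. Between the two sides, O8-C9 forms and C9-Cl4 breaks.

How high should the barrier be? The forecaster pictured O8 attacking C9 from the side opposite Cl4. It reasoned that a methyl carbon would offer the attacker an open target. It assumed that the charged oxygen would first bind the chloromethane, which would raise the barrier. The forecaster judged O8 a weak nucleophile because its charge should spread into the ring and the imine arm. It expected the bromine and the acylhydrazone arm to withdraw more charge. The forecaster expected this anion to face a barrier somewhat above that of a plain phenoxide.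

How long should the two changing bonds be at the saddle point? The forecaster reasoned that the step should release less energy than for an alkoxide because the aryl oxygen would give up real stabilization. It concluded that the transition state would be roughly central. It expected a stretched C9-Cl4 bond and a forming O8-C9 bond that would be clearly longer than a finished ether bond.

Both geometries and energies were obtained with a neural network potential, OrbMol v2. Barriers start from the complex of both partners, in gas-phase electronic energy, save where noted. The calculation gives a barrier of 18.9 kcal/mol. The blind forecast of 21.0 kcal/mol for the barrier came out 2.1 kcal/mol too high. The path started from a single starting conformer.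

GFN2-xTB yielded the Wiberg bond orders and the charges. The optimised saddle point carries an O8-C9 bond order of 0.37 at the saddle and a C9-Cl4 bond order of 0.50. Beside them stands a C6-O8 bond order of 1.36.

Now the lengths, one bond at a time. On the oxygen side, the computed structures show O8-C9 of length 1.45 Å at the path's product end and O8-C9 at 1.97 Å in the transition state. The forecast of 1.97 Å for O8-C9 turned out right to the printed digit.

On the chloride side, the calculation sets C9-Cl4 at 1.81 Å at the reactant end of the path and C9-Cl4 at 2.28 Å at the saddle point. The forecast of 2.17 Å for C9-Cl4 was 0.11 Å too short. The potential approximates ωB97M-V/def2-TZVPD.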